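`C1CO[B:1]([CH2:3][C:9]#[CH:5])O1.COC(=O)OC[CH:4]=[O:2]`

Six atoms make up the ring in which the bonds of this step change, B1, C3, C9, C5, C4 and O2, and all six stand in the reaction as drawn: `C1CO[B:1]([CH2:3][C:9]#[CH:5])O1.COC(=O)OC[CH:4]=[O:2]>>COC(=O)OC[C@@H:4]([CH:5]=[C:9]=[CH2:3])[O:2][B:1]1OCCO1`. On the left, `[CH:5]#[C:9][CH2:3][B:1]1OCCO1` has B1 in a five-membered ring with two oxygen atoms and one carbon substituent, the methylene C3; C3 is joined to C9, and C9 to C5 by a triple bond. Its partner `COC(=O)OC[CH:4]=[O:2]` carries the aldehyde group, C4 double-bonded to O2, and C4 is attached to a methylene that bears the carbonate group. The step drawn here, read from left to right, is a propargylboration of an aldehyde, in which the far end of the triple bond takes the carbonyl carbon over a ring of six. Read from the drawing, two bonds form, C5-C4 and B1-O2, and one breaks, C3-B1. O2-C4 drops to a single bond, C9-C3 rises to a double bond, and C5-C9 goes from the triple bond of the left side to a double bond on the right, so C5, C9 and C3 end up as a chain of two double bonds. In `[CH2:3]=[C:9]=[CH:5][C@H:4](COC(=O)OC)[O:2][B:1]1OCCO1`, C4 carries both O2 and C5, and B1 has moved from C3 to O2.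

What the drawing leaves open is where the transition state lies and how the changes in these bonds are ordered along the path. In what follows, the level is B3LYP-D3(BJ)/def2-SVP in the gas phase, the energies are given in electronic energy and a barrier is counted from the complex of the two partners, unless something else is named. By bond order is meant the Wiberg bond order in the IAO basis, by charge the IAO charge.

Take C5-C4, B1-O2 and C3-B1 as the bonds to watch: 50% into the stretch of the path in which the bonds change, the electronic energy at B3LYP-D3(BJ)/def2-SVP in the gas phase stands at 9.7 kcal/mol above the complex of the two partners; C5-C4 is 2.35 Å long (bond order 0.20), B1-O2 is 1.59 Å long (0.63), C3-B1 is 1.69 Å long (0.74). Where does the transition state lie? 56% of the stretch of the path in which the bonds change lies before the transition state. Reaching it takes a 10.1 kcal/mol barrier in electronic energy above the complex of the two partners at B3LYP-D3(BJ)/def2-SVP in the gas phase. Beside this stands a 12.7 kcal/mol barrier in electronic energy above the complex of the two partners at ωB97M-V/def2-TZVP//B3LYP-D3(BJ)/def2-SVP in the gas phase.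

How far have the three forming and breaking bonds come at that point? At the transition state the three forming and breaking bonds stand, on average, at 39% of their change in bond order; under 40% counts as early and over 60% as late, so it is early; the per cent of the stretch measures something else, the place on the way. Which of the two new bonds has come further there? At the transition state, C5-C4 is less advanced than B1-O2. And how does B1-O2 compare with the bond that breaks, C3-B1? At the transition state, C3-B1 is less advanced than B1-O2.

Do B1-O2 and C3-B1 change together or one after the other? Along the path C3-B1 lags behind B1-O2. In terms of the path, B1-O2 reaches half of its change at 43% of the stretch of the path in which the bonds change, and C3-B1 reaches half of its change at 70% of that stretch. For the carbon-carbon bond that forms, C5-C4 reaches half of its change at 66% of that stretch. Along the path the bonds change in one stage.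

Return then to C5-C4, B1-O2 and C3-B1 beyond the saddle point: 75% into the stretch of the path in which the bonds change, the electronic energy at B3LYP-D3(BJ)/def2-SVP in the gas phase stands at 0.2 kcal/mol above the complex of the two partners; C5-C4 is 1.79 Å long (bond order 0.72), B1-O2 is 1.44 Å long (0.90), C3-B1 is 1.93 Å long (0.38). At 75% of that stretch the path is not yet at its end: the energy there lies 37.5 kcal/mol above the minimum at the product end of the path. The calculation arrives at a reaction energy that comes to -37.3 kcal/mol in electronic energy between the minima at the two ends of the path at B3LYP-D3(BJ)/def2-SVP in the gas phase.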